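In `C[C@@:8]12[C@H](C=O)[C@@H](C(F)(F)F)[C@@H:4]([N:7]=[N:9]1)[N:2]=[N:1]2>>C[C:8]1=[N:9][N:7]=[CH:4][C@H](C(F)(F)F)[C@H]1C=O.[N:2]#[N:1]` the bonds to be broken are C8-N1 and N2-C4, and no bond has to be made between atoms that start apart. Everything else is a change of order between atoms already joined.

Read the reactant from its two bridgehead carbons. C8 carries the methyl group and C4 carries a hydrogen, and three bridges of two atoms each link them. One bridge is N1 and N2, with N1 on C8 and N2 on C4. Another is N9 and N7, with N9 on C8 and N7 on C4. The third is a pair of carbons: the one on C8 bears the aldehyde group, and the one on C4 bears the trifluoromethyl group. Any two bridges close a six-membered ring with the bridgeheads, so the skeleton has eight ring atoms in all. Both nitrogen bridges are drawn with double bonds, and the structure bears no formal charges. C8, N1, N2, C4, N7 and N9 make up one of the six-membered rings, and every bond that changes lies in it.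

With C8-N1 and N2-C4 cut, the bridge of N1 and N2 departs as dinitrogen, `[N:2]#[N:1]`, and N1-N2 rises to a triple bond. Each bridgehead, left one bond short, turns to the remaining nitrogen bridge: C8-N9 rises to a double bond, C4-N7 rises to a double bond, and N7-N9 drops to a single bond. What remains is `C[C:8]1=[N:9][N:7]=[CH:4][C@H](C(F)(F)F)[C@H]1C=O`, one six-membered ring of C8, N9, N7, C4 and the two substituted carbons. The methyl group stays on C8 and the hydrogen stays on C4. The aldehyde and trifluoromethyl groups keep their carbons, and neither of those two carbons has a bond that changes. That much the drawing fixes.

Each number in a solvent rests on single points at the gas-phase geometries, in electronic energy at B3LYP-D3(BJ)/def2-SVP, and is set against the gas phase; the barrier is counted from the minimum at the reactant end of the path; up to 0.5 kcal/mol counts as about the same. The calculation gives this step a barrier of 8.8 kcal/mol in the gas phase. With the conductor-like model, acetonitrile raises the barrier by 0.2 kcal/mol; toluene raises it by 0.2 kcal/mol: both count as about the same as in the gas phase. With SMD, acetonitrile raises the barrier by 0.6 kcal/mol; toluene raises it by 0.3 kcal/mol: the second counts as about the same as in the gas phase. For each solvent the two continuum models, the conductor-like one and SMD, give barriers within 0.5 kcal/mol of each other. The path in question runs from the bridged reactant to the six-membered ring and dinitrogen. By charge is meant the IAO charge. The labelled atoms are the bridgehead carbons C8 and C4 and the four nitrogens N1, N2, N7 and N9, and at them C8-N1 and N2-C4 break, N1-N2 rises to a triple bond, C8-N9 and C4-N7 rise to double bonds, and N7-N9 drops to a single bond. At the transition state the labelled atoms bear about as much charge, signs aside, as at the reactant end of the path. Take 100 steps computed alike whose labelled atoms bear about as much charge, signs aside, at the transition state: acetonitrile in the conductor-like model lowers the barrier in 51 of them, leaves it about the same in 33 and raises it in 16; this step is among the 33 with about the same barrier; in SMD acetonitrile raises this step's barrier.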